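Start with what is on the page. The azide `COC(=O)[N:8]=[N+:7]=[N-:5]` has a methyl ester group on N8, with N7 in the middle and N5 bare at the far end. The alkene `CCC[CH:1]=[CH2:6]` has a propyl chain on C1, and C6 is a plain methylene end. One end of each partner carries a group and the other end carries none. The ends can therefore pair up in two ways.

Pairing the two substituted ends, N8 bonds to C1 and N5 bonds to C6: `COC(=O)[N:8]=[N+:7]=[N-:5].CCC[CH:1]=[CH2:6]>>CCC[C@@H:1]1[N:8](C(=O)OC)[N:7]=[N:5][CH2:6]1`. That is the substituted carbon at substituted nitrogen path, and it ends in `CCC[C@H:1]1[CH2:6][N:5]=[N:7][N:8]1C(=O)OC`. Crossing the pairing, N8 bonds to C6 and N5 bonds to C1: `COC(=O)[N:8]=[N+:7]=[N-:5].CCC[CH:1]=[CH2:6]>>CCC[C@@H:1]1[N:5]=[N:7][N:8](C(=O)OC)[CH2:6]1`. That is the substituted carbon at terminal nitrogen path, and it ends in `CCC[C@H:1]1[CH2:6][N:8](C(=O)OC)[N:7]=[N:5]1`. Two bonds form on each path. C1-C6 drops to a single bond on either path, and N8-N7 drops to a single bond as well. Each product is a ring of five atoms, three nitrogens and two carbons. In the first product the propyl-bearing carbon sits directly on the ester-bearing nitrogen. In the second, C1 and N8 are both joined to C6 and not to each other.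

The forecaster reasoned that the ester group on N8 would draw electron density out of the azide. It reasoned that the decisive contact would be between the filled orbital of the alkene and the empty orbital of the azide. The forecaster expected that the propyl chain on C1 would push density toward C6, giving C6 the larger share of the filled orbital. The forecaster thought that the empty orbital would be concentrated on N5. It judged that the best overlap would pair N5 with C6. The pairing of N5 with C1 should mismatch the orbitals. The forecaster expected that the substituted carbon at substituted nitrogen path would have the lower barrier. The forecaster judged that this orbital bias would put a definite gap between the two barriers.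

The setting, unless another is named: electronic energy, ωB97M-V/def2-TZVP//B3LYP-D3(BJ)/def2-SVP, the gas phase, with a barrier measured from the separated molecules. Concerning the two barriers, the blind forecast that the substituted carbon at substituted nitrogen path would have the lower barrier holds: the barrier in electronic energy above the separated molecules at ωB97M-V/def2-TZVP//B3LYP-D3(BJ)/def2-SVP in the gas phase on the substituted carbon at terminal nitrogen path, 20.7 kcal/mol, is higher than that on the substituted carbon at substituted nitrogen path, 19.6 kcal/mol. The blind forecast of 2.0 kcal/mol for the gap by which the substituted carbon at substituted nitrogen path would lie below the other, both barriers taken in electronic energy above the separated molecules at ωB97M-V/def2-TZVP//B3LYP-D3(BJ)/def2-SVP in the gas phase, came out 0.9 kcal/mol too large, which counts as a hit. The barrier in electronic energy above the separated molecules at ωB97M-V/def2-TZVP//B3LYP-D3(BJ)/def2-SVP in the gas phase of the substituted carbon at terminal nitrogen path lies 1.1 kcal/mol above that of the substituted carbon at substituted nitrogen path, and the substituted carbon at substituted nitrogen path is favoured over the substituted carbon at terminal nitrogen path, of the paths computed.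

A chemist wants to see the structures behind those numbers. At each transition state the reacting atoms form a ring of five atoms, made up of N8, N7, N5, C1 and C6. The bond orders are of Wiberg's kind, in the IAO basis and the charges are IAO charges, at B3LYP-D3(BJ)/def2-SVP. The transition state is early in both paths.

The two new bonds come next, path by path. N8-C1 at the transition state of the substituted carbon at substituted nitrogen path, 2.21 Å, is longer than N5-C6, 2.15 Å. On the other side of the fork, N8-C6 at the transition state of the substituted carbon at terminal nitrogen path, 2.17 Å, and N5-C1, 2.15 Å, are about the same.

What charge do the alkene carbons carry? C1 and C6 show -0.05 e on C1 at the transition state of the substituted carbon at substituted nitrogen path and -0.30 e on C6. Across the fork, those two carbons show -0.13 e on C1 at the transition state of the substituted carbon at terminal nitrogen path and -0.23 e on C6. Over on the azide, the two paths are about the same in the charge on N8 and the charge on N5, all at the transition state.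

For the finished rings, the reaction energy in electronic energy between the separate, relaxed molecules of the two sides at ωB97M-V/def2-TZVP//B3LYP-D3(BJ)/def2-SVP in the gas phase on the substituted carbon at substituted nitrogen path, -33.3 kcal/mol, and that on the substituted carbon at terminal nitrogen path, -32.6 kcal/mol, are about the same. Last comes the method that built the geometries, where the barrier in electronic energy above the separated molecules at B3LYP-D3(BJ)/def2-SVP in the gas phase on the substituted carbon at terminal nitrogen path, 13.6 kcal/mol, is higher than that on the substituted carbon at substituted nitrogen path, 12.4 kcal/mol.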